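Bonds to keep an eye on in `CC[C:4](=[CH2:9])[CH2:8][S@+:6](C)[CH-:7]C(=O)OC>>CC[C:4]([CH2:9][C@@H:7](C(=O)OC)[S:6]C)=[CH2:8]`: C9-C7 has to form and C8-S6 has to break. Note to self, read the left side slowly. C4 carries the ethyl group and a double bond to the methylene carbon C9. C8 is the other methylene, joining C4 to the positively charged sulfur S6. S6 also carries a methyl group and C7, the negatively charged carbon that bears the methyl ester group. Now the right side. C7 holds S6, the ester group, a hydrogen and the new bond to C9, and S6 is neutral, still with its methyl group. C4-C8 rises to a double bond and C9-C4 drops to a single bond. Both formal charges are gone on the right. S6 is drawn as a stereocentre on the left, C7 on the right.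

As drawn, from left to right, this step is a [2,3]-sigmatropic rearrangement of an allylic sulfonium or ammonium ylide.

The saddle point and the minima on both sides were optimised at B3LYP-D3(BJ)/def2-SVP in the gas phase, and the other two levels are single points on those geometries. Open questions for these notes: how high is the saddle point above the reactant, how many kcal/mol separate the levels here, and what does the step release or cost from end to end?

What follows is electronic energy at B3LYP-D3(BJ)/def2-SVP in the gas phase, with each barrier counted from the reactant at its lowest located minimum, wherever nothing else is named. Start with the level of the geometry itself: the step has to pass an 8.7 kcal/mol barrier above the reactant at its lowest located minimum, in electronic energy at B3LYP-D3(BJ)/def2-SVP in the gas phase. The second level, with the same basis set, returns a 9.7 kcal/mol barrier above the reactant at its lowest located minimum, in electronic energy at B3LYP/def2-SVP//B3LYP-D3(BJ)/def2-SVP in the gas phase. The third level is a single point too, and here the step faces an 18.3 kcal/mol barrier above the reactant at its lowest located minimum, in electronic energy at ωB97X-D/def2-TZVP//B3LYP-D3(BJ)/def2-SVP in the gas phase.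

Now the other end of the path, `C=C(CC)C[C@H](SC)C(=O)OC`. The level of the geometry gives a reaction energy of -36.7 kcal/mol between the reactant and the product, each at its lowest located minimum, in electronic energy at B3LYP-D3(BJ)/def2-SVP in the gas phase. For the second level, write down a reaction energy of -37.5 kcal/mol between the reactant and the product, each at its lowest located minimum, in electronic energy at B3LYP/def2-SVP//B3LYP-D3(BJ)/def2-SVP in the gas phase. The third level returns a reaction energy of -34.2 kcal/mol between the reactant and the product, each at its lowest located minimum, in electronic energy at ωB97X-D/def2-TZVP//B3LYP-D3(BJ)/def2-SVP in the gas phase.

Back to the saddle point for the shift, the one entry to keep next to the barriers above. With B3LYP-D3(BJ)/def2-SVP as the reference, ωB97X-D/def2-TZVP//B3LYP-D3(BJ)/def2-SVP gives a barrier, counted from the reactant at its lowest located minimum, that is 9.6 kcal/mol higher, in electronic energy in the gas phase.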